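`C/[N:5]=[C:8](\c1cccc(C#N)c1)[N:6]=[N+:2]=[N-:4]`

Take the bonds that have to be made and broken, starting with N5-N4: what do you see in `C/[N:5]=[C:8](\c1cccc(C#N)c1)[N:6]=[N+:2]=[N-:4]>>C[n:5]1[c:8](-c2cccc(C#N)c2)[n:6][n:2][n:4]1`? The step drawn here, read from left to right, is an azide-tetrazole ring closure. You see one bond to make, N5-N4, and none that is gone. What is the molecule on the left? It is an imidoyl azide, an open chain. C8 carries a double bond to N5, a single bond to N6, and a phenyl ring with a cyano group in the meta position. N5 bears a methyl group. From N6 runs the azide chain through N2 to N4, with a formal positive charge on N2 and a formal negative charge on N4. And on the right? The product is a tetrazole, uncharged as drawn, with a five-membered ring of four nitrogens and one carbon. The new bond joins N5, the nitrogen with the methyl group, to N4, the end of the azide chain. What sits at N4? You find no substituent and no hydrogen there, on either side of the arrow. In the ring, N5 has C8 and N4 as neighbours, and N6 and N2 carry no substituent. All energies are electronic energies in the gas phase; by reaction energy is meant the difference between the reactant and the product, each at its lowest located minimum; one set of geometries, optimised at B3LYP-D3(BJ)/def2-SVP, serves both levels. This step's reaction energy reads -17.4 kcal/mol at B3LYP/def2-SVP and -17.7 kcal/mol at B3LYP-D3(BJ)/def2-SVP: the reaction energy shifts by -0.3 kcal/mol. Within the class, over 401 counted steps, the median shift is -0.8 kcal/mol, with eight of ten between -1.2 kcal/mol and -0.3 kcal/mol; this step, one of those counted, lies at the upper end of that span. For a further step in this class, take 0.8 kcal/mol off the value at B3LYP/def2-SVP, and the result estimates its reaction energy at B3LYP-D3(BJ)/def2-SVP, allowing 0.5 kcal/mol, as far as that span reaches from the median; the margin is on the shift between the two levels alone, not on how accurate either level is. This step by the rule: -17.4 kcal/mol less 0.8 kcal/mol comes to -18.2 kcal/mol, against -17.7 kcal/mol at B3LYP-D3(BJ)/def2-SVP; 0.5 kcal/mol apart, inside the margin.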